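The task is to follow the step `CC(C)[N+:3](=[CH2:5])[C-:6](C#N)[C:2](C(C)C)=[O:4]>>CC(C)[N:3]1[CH2:5][O:4][C:2](C(C)C)=[C:6]1C#N` along its path and to say where its transition state lies and how high its barrier is. As drawn, from left to right, this step is a ring closure of an acyl azomethine ylide to a 4-oxazoline.

The drawing shows the groups around the reacting atoms. N3 carries the formal positive charge and an isopropyl group, and it is doubly bonded to the methylene carbon C5. Its third neighbour, C6, carries the formal negative charge and the cyano group. C6 is also bonded to the carbonyl carbon C2, which bears a second isopropyl group and the doubly bonded oxygen O4. The five atoms C5, N3, C6, C2 and O4 thus form an open chain, with C5 and O4 at its two ends. C5 and O4 share no bond in the reactant.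

The product as drawn holds a five-membered ring and carries no formal charges. Its ring atoms, read around from N3, are C5, O4, C2 and C6. C5-O4 is the new bond that closes the ring. C6-C2 rises to a double bond. N3-C5 drops to a single bond, and C2-O4 drops to a single bond. The cyano group then stands on C6, at one carbon of the ring double bond, and the isopropyl group stands on C2, at the other. The second isopropyl group stays on N3.

The setting, unless another is named: electronic energy, B3LYP-D3(BJ)/def2-SVP, the gas phase, with a barrier measured from the minimum at the reactant end of the path. In addition, bond orders are Wiberg bond orders in the IAO basis and charges are IAO charges. The atoms to watch are C5 and O4, and for this pair the point at 3% of the stretch of the path in which the bonds change has an electronic energy at B3LYP-D3(BJ)/def2-SVP in the gas phase of 3.9 kcal/mol above the minimum at the reactant end of the path, with 2.42 Å for C5-O4 (bond order 0.15).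

Where does the transition state lie? The transition state is reached at 48% of the stretch of the path in which the bonds change. The climb to it comes out as a barrier of 5.7 kcal/mol above the minimum at the reactant end of the path, in electronic energy at B3LYP-D3(BJ)/def2-SVP in the gas phase. Beside it stands a barrier of 3.6 kcal/mol above the minimum at the reactant end of the path, in electronic energy at ωB97M-V/def2-TZVP//B3LYP-D3(BJ)/def2-SVP in the gas phase.

Is this transition state early or late? Early or late is judged here by the bond order: the forming bond has come 34% of its way at the transition state (early under 40%, late over 60%), which makes it early; the place on the way, in per cent of the stretch, is a second measure.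

At which place on the stretch does the change in C5-O4 reach its midpoint? C5-O4 is half changed at 62% of the stretch of the path in which the bonds change. The path runs in one stage.

The same two atoms, C5 and O4, are the ones to read once more, and for them the point at 96% of the stretch of the path in which the bonds change has an electronic energy at B3LYP-D3(BJ)/def2-SVP in the gas phase of 3.2 kcal/mol below the minimum at the reactant end of the path, with 1.53 Å for C5-O4 (bond order 0.82).

At 96% of that stretch the path is not yet at its end: the energy there lies 2.3 kcal/mol above the minimum at the product end of the path. The calculation gives a reaction energy of -5.5 kcal/mol between the minima at the two ends of the path, in electronic energy at B3LYP-D3(BJ)/def2-SVP in the gas phase.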